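Which groups sit on the atoms that react? The reaction as drawn is `[CH2:2]=[N+:9]=[N-:1].CC/[CH:8]=[CH:6]/[N+](=O)[O-]>>CC[C@H:8]1[N:1]=[N:9][CH2:2][C@@H:6]1[N+](=O)[O-]`. In the first partner, diazomethane, C2 is a methylene end: it carries two hydrogens and is double-bonded to N9. N9 bears a formal positive charge and is bonded in turn to the terminal N1, which bears a formal negative charge. In the second partner, C6 and C8 are the two carbons of the alkene. C6 carries one hydrogen and the nitro group, C8 carries one hydrogen and the ethyl group, and these two groups stand trans to each other across the drawn double bond.

Which ends of the two partners meet? The drawn product settles that. C2 is bonded to C6, and N1 is bonded to C8. The nitro group stands on the carbon next to C2, and the ethyl group stands on the carbon next to N1.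

What ring does that make? Walking from C8 through N1, N9, C2 and C6 and back to C8 gives a five-membered ring. It holds one nitrogen-nitrogen double bond, one methylene carbon and two carbons that each bear a substituent, and C6 and C8 are stereocentres as drawn. The formal charges on N9 and N1 are gone from the product, while the nitro group keeps its drawn form.

Which bonds change as drawn? Two bonds form, C2-C6 and N1-C8. C2-N9 drops to a single bond, and C6-C8 drops to a single bond. N9-N1 is drawn double on both sides of the arrow.

How many steps does this take? The whole change is one step, with one saddle point between the partners and the ring. At that saddle point the reacting atoms form a ring of five atoms: C2, N9, N1, C8 and C6.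

No structure was relaxed in a solvent: each number there rests on single points at the gas-phase geometries and is set against the gas phase; energies are electronic, at B3LYP-D3(BJ)/def2-SVP, the barrier counted from the complex of the two partners; 0.5 kcal/mol or less counts as about the same.

The calculation finds a barrier of 15.6 kcal/mol in the gas phase for this step.

The conductor-like model lowers the barrier by 1.5 kcal/mol in acetonitrile and lowers it by 0.8 kcal/mol in toluene.

SMD lowers the barrier by 1.6 kcal/mol in acetonitrile and lowers it by 0.7 kcal/mol in toluene.

For each solvent the two continuum models, the conductor-like one and SMD, give barriers within 0.5 kcal/mol of each other.

The charges are IAO charges.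

The labelled atoms are C2 of the methylene end, N9 and N1 of the diazo unit, and C6 and C8 of the alkene; at them C2-C6 and N1-C8 form, and C2-N9 and C6-C8 each drop to a single bond.

At the transition state the labelled atoms bear 0.26 e less charge, signs aside, than at the reactant end of the path.

In every 100 steps computed alike whose labelled atoms bear over 0.10 e less charge, signs aside, at the transition state, acetonitrile in the conductor-like model lowers the barrier in 31, raises it in 33 and leaves it about the same in 36: this step belongs to the 31 with the lower barrier; in SMD acetonitrile lowers this step's barrier.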